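`C[N+:5](=[CH2:6])[N-:7]C(=O)C(F)(F)F.C1CC1[CH:4]=[CH2:1]>>C[N:5]1[CH2:6][CH2:1][C@H:4](C2CC2)[N:7]1C(=O)C(F)(F)F`

`C[N+:5](=[CH2:6])[N-:7]C(=O)C(F)(F)F.CNC(=O)[CH:4]=[CH2:1]>>CNC(=O)[C@H:4]1[N:7](C(=O)C(F)(F)F)[N:5](C)[CH2:6][CH2:1]1`

One class holds both reactions shown: taken from left to right as drawn, either one is a 1,3-dipolar cycloaddition of an azomethine imine to an alkene.

The left-hand side of both reactions holds the same azomethine imine. Its carbon C6 is a methylene end joined by a double bond to N5, which carries a methyl group and a formal positive charge. N5 is bonded to N7, which carries a formal negative charge and a trifluoroacetyl group. The second molecule on the left-hand side of each reaction is a terminal alkene: its methylene end C1 is joined by a double bond to C4, a carbon that bears one hydrogen and one substituent. The right-hand side of each reaction is a single neutral molecule with a five-membered ring containing two bonded nitrogen atoms. That ring runs N5, C6, C1, C4, N7 and closes with the bond from N7 back to N5. Two bonds are new on the right-hand side: C6-C1 and N7-C4. C6-N5 drops to a single bond, and C1-C4 drops to a single bond. The formal charges on N5 and N7 are gone. The one group that is changed is the substituent on C4: a cyclopropyl group in the cyclopropyl member, bonded through a carbon of its three-membered ring, and a methylcarbamoyl group in the methylcarbamoyl member, bonded through its carbonyl carbon. On the left-hand side this group stands on an alkene carbon, and on the right-hand side on the ring carbon bonded to N7 and C1. On both sides it therefore sits directly on an atom whose bonds change.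

One definition serves both members: right-hand side less left-hand side, taken between the separate, relaxed molecules of the two sides; the four reaction energies are electronic energies, computed at B3LYP-D3(BJ)/def2-SVP; reaction energies are ranked with their signs, the more negative being the lower, and not ranked at 1.0 kcal/mol or less apart; the structures of reactants and products were optimised once, in the gas phase, and both media use them.

In the gas phase the cyclopropyl member shows a reaction energy of -44.9 kcal/mol, the methylcarbamoyl member one of -51.8 kcal/mol; the methylcarbamoyl member's reaction energy is the lower of the two, by 6.9 kcal/mol.

For the reaction energy in a conductor-like polarizable continuum model of toluene the calculation returns -42.6 kcal/mol for the cyclopropyl member and -47.0 kcal/mol for the methylcarbamoyl member; the methylcarbamoyl member's reaction energy is the lower of the two, by 4.4 kcal/mol.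

Run the methylcarbamoyl member's reaction forwards and the cyclopropyl member's backwards, on paper: the energy of that exchange is the methylcarbamoyl member's reaction energy less the cyclopropyl member's.

As the medium changes, the cyclopropyl member's reaction energy shifts by +2.3 kcal/mol, the methylcarbamoyl member's by +4.8 kcal/mol; with its sign, the difference is -6.9 kcal/mol before and -4.4 kcal/mol after the change, 2.5 kcal/mol apart.

From 303 reactions of this class 288 pairs were formed and counted: a reaction energy shifts by 2.9 kcal/mol in the median, a difference by 0.4 kcal/mol (sizes only); eight in ten differences change by 0.8 kcal/mol at most; a lower member is named in the gas phase in 200 pairs; in the conductor-like model of toluene that member stays lower in 184, gives way in none, and the call is too close in 16; this pair is one of the pairs counted for the class.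

For one more pair from the class, take the difference in the conductor-like model of toluene to be its value in the gas phase: within 0.8 kcal/mol of that value eight times out of ten; in 184 of the 200 ranked pairs the lower member stays the same; for a single reaction energy the median shift is 2.9 kcal/mol: at least twice a difference's 0.4 kcal/mol; agreement between the two settings is counted; the accuracy of the continuum model is a separate matter.

The rule, applied to this pair, misses by 2.5 kcal/mol, outside the 0.8 kcal/mol allowed; the ranking is the same both times: the methylcarbamoyl member lies lower in the gas phase and in the conductor-like model of toluene.

How often such an estimate holds was counted on some computed cases of the class; for further cases it may hold less often.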